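`Clc1ccc([N:2]=[N+:1]=[N-:6])cc1.C1[CH:8]=[CH:7]1>>Clc1ccc([N:2]2[N:1]=[N:6][C@H:7]3C[C@@H:8]23)cc1`

`CC(C)(C)[N:2]=[N+:1]=[N-:6].C1[CH:8]=[CH:7]1>>CC(C)(C)[N:2]1[N:1]=[N:6][C@@H:7]2C[C@H:8]12`

Each of the two reactions drawn here, read from left to right, is a 1,3-dipolar cycloaddition of an azide to an alkene.

A single change separates the two structures: the group on N2. In the 4-chlorophenyl member, N2 carries a benzene ring through one ring carbon, with chlorine on the ring carbon opposite that attachment. In the tert-butyl member, N2 carries a quaternary carbon bearing three methyl groups. Either group stands directly on a reacting atom: N2 is one of the two atoms of the azide that acquire a new bond.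

The rest of the drawing is common to the pair. Each azide is a chain of three nitrogens, N2, N1 and N6, with the formal positive charge on the central N1 and the formal negative charge on the terminal N6. The partner in both is cyclopropene, a three-membered carbon ring holding the C8-C7 double bond, its third ring atom a methylene carbon.

Two bonds form: N2-C8 and N6-C7. None breaks as drawn; N2-N1 drops to a single bond, and C8-C7 drops to a single bond. Each product is a bicycle: a five-membered ring of N2, N1, N6, C7 and C8, with a double bond between N1 and N6, fused along C8-C7 to the three-membered ring of the cyclopropene. N2 keeps its group in the product.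

Each structure is the one optimised at B3LYP-D3(BJ)/def2-SVP, whatever the level of its energy; no lower barrier is named where the two lie within 1.0 kcal/mol; either member's barrier starts from the separated molecules; the barriers are given in electronic energy, in the gas phase.

The 4-chlorophenyl member's barrier stands at 8.8 kcal/mol and the tert-butyl member's at 9.4 kcal/mol at B3LYP-D3(BJ)/def2-SVP; the gap, 0.6 kcal/mol, is too close to call.

The 4-chlorophenyl member comes to a barrier of 11.6 kcal/mol at B3LYP-D3(BJ)/def2-TZVP, the tert-butyl member to one of 12.7 kcal/mol; the gap is 1.1 kcal/mol, and the lower barrier is the 4-chlorophenyl member's.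

The change from B3LYP-D3(BJ)/def2-SVP to B3LYP-D3(BJ)/def2-TZVP moves the 4-chlorophenyl member's barrier by +2.8 kcal/mol and the tert-butyl member's by +3.3 kcal/mol; the gap, the tert-butyl member's barrier less the 4-chlorophenyl member's, goes from +0.6 kcal/mol to +1.1 kcal/mol: a move of 0.5 kcal/mol.

Across 490 counted pairs of 505 reactions in this class, a gap moves by 0.5 kcal/mol in the median where a barrier moves by 4.1 kcal/mol (sizes alone), and by 1.0 kcal/mol or less in eight pairs of ten; the order that is called at B3LYP-D3(BJ)/def2-SVP, in 278 pairs, stands at B3LYP-D3(BJ)/def2-TZVP in 234, is turned round in none and is too close to call in 44; the count takes in this pair too.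

Should a further pair of this class come up, the gap at B3LYP-D3(BJ)/def2-TZVP is usually found within 1.0 kcal/mol of the gap at B3LYP-D3(BJ)/def2-SVP; a barrier by itself moves by 4.1 kcal/mol in the median, at least twice as far as a gap (0.5 kcal/mol); how true either level is lies outside these numbers.

Here the gap moves by 0.5 kcal/mol, which is within the allowance of 1.0 kcal/mol; the order of the two is too close to call at B3LYP-D3(BJ)/def2-SVP and called at B3LYP-D3(BJ)/def2-TZVP, with the 4-chlorophenyl member the lower.

How often such an estimate holds was counted on some computed cases of the class; for further cases it may hold less often.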